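Bonds to make and break in `FC(F)(F)[C:2](/[CH:8]=[CH:9]\[CH:4]=[CH:1]/[CH3:7])=[CH:5]\Cl>>FC(F)(F)/[C:2](=[CH:8]/[CH:9]=[CH:4]\[CH:1]=[CH2:7])[CH2:5]Cl`: H7-C5 forms and H7-C7 breaks, with one hydrogen going from one end of an open chain of seven carbons to the other. The reactant is a triene, its three double bonds alternating with single bonds along the sequence C5, C2, C8, C9, C4, C1, C7. C7 is the methyl end of the chain and carries H7 beside two other hydrogens. C5, at the opposite end, is a double-bonded carbon bearing one chlorine atom and one hydrogen. Its neighbour C2 bears the trifluoromethyl group. C8, C9, C4 and C1 each carry one hydrogen. The double bonds shift along the chain as H7 moves over: C2-C5, C9-C8 and C1-C4 drop to single bonds, and C8-C2, C4-C9 and C7-C1 rise to double bonds. In the product, C7 is a methylene end and C5 is a saturated carbon bearing chlorine, the former H7 and one other hydrogen.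

As drawn, this reaction is a [1,7]-sigmatropic hydrogen shift; a card (the numbers of one class's reactions, counted together) of that class is counted over 35 such reactions that we have computed ourselves; they all start from a hepta-1,3,5-triene with one group, at position 3 or 4, or a hepta-1,3,5-triene with two groups, at positions 1 and 2, 1 and 6, or 2 and 7, and bear the hydrogen that shifts on carbon 7 of that chain; the card takes, of each reaction, the path that forms the two new stereogenic double bonds in the (Z) form. A barrier counts from the minimum at the reactant end of the path; all energies are electronic, at ωB97M-V/def2-TZVP//B3LYP-D3(BJ)/def2-SVP in the gas phase. With 26.3 kcal/mol as their median, eight of ten of the card's barriers fall between 24.3 kcal/mol and 28.0 kcal/mol. The card's test on itself: each member is left out in turn and given the median of the others; the mean absolute error is 2.4 kcal/mol, and 80% of the estimates lie within two kcal/mol. The estimate for this reaction is 26.3 kcal/mol: the median of the members beside it. The calculation on this reaction itself puts the barrier at 25.2 kcal/mol. Held against the range that eight in ten of the card's barriers fill, this barrier lies inside it. By 1.1 kcal/mol the estimate is too high: a miss smaller than the card's mean error, 2.4 kcal/mol. At the saddle point, H7-C5 spans 1.34 Å to 1.38 Å over the card's middle eight tenths, is estimated at 1.35 Å and calculated at 1.35 Å; H7-C7 spans 1.37 Å to 1.42 Å over the card's middle eight tenths, is estimated at 1.38 Å and calculated at 1.36 Å.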